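The bonds to be made and broken are read off `[H]/N=[C:9](C)\[C:8](O)=[C:7](\C)[O:4]C>>[H]/N=[C:9](/C)[O:4]C.C[C:7]#[C:8]O`. C9-O4 forms. C8-C9 breaks. C7-O4 breaks. A class here gathers steps in which the same bonds change; in this step a carbon-oxygen bond forms, a carbon-carbon bond breaks, a carbon-oxygen bond breaks and a carbon-carbon double bond becomes a triple bond; its fellow members are steps that start from one molecule, from a public data set, recomputed here. The class takes in which changing bonds share an atom and leaves out all else in a structure; in size the members go up to 10 non-hydrogen atoms.

The reactant `[H]/N=[C:9](C)\[C:8](O)=[C:7](\C)[O:4]C` is one open-chain molecule with a double bond between C8 and C7. C8 bears a hydroxyl group and a single bond to C9. C7 bears a methyl group and O4, the oxygen of a methoxy group. C9 is an imine carbon: it carries a methyl group and a double bond to a nitrogen that bears one hydrogen. O4 and C9 have no bond between them in the reactant; the chain links them through C7 and C8. At the saddle point C7, C8, C9 and O4 form a ring of four atoms. The step ends in two molecules. In `[H]/N=[C:9](/C)[O:4]C`, an imidate, C9 bears the methoxy oxygen O4 in the place that C8 held. C8-C7 rises to a triple bond in `C[C:7]#[C:8]O`, an ynol with a methyl group on C7 and a hydroxyl group on C8.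

The two barriers are taken from the minimum at the reactant end of the path; one level serves throughout, B3LYP-D3(BJ)/def2-SVP in the gas phase, for geometries and harmonic frequencies too; in this class one molecule passes through the saddle point. Vibrations keep half a quantum each even at absolute zero: the zero-point energy; its change on the way to the saddle point goes into the barrier. With zero-point energy the barrier of this step reads 82.5 kcal/mol, in electronic energy 85.7 kcal/mol: they differ by the correction, -3.2 kcal/mol. 78 steps of the class are counted: their median correction is -3.4 kcal/mol, and four of five run from -4.2 kcal/mol to -2.4 kcal/mol; this step's correction lies inside that range. With 3.4 kcal/mol taken off, the electronic barrier met the barrier with zero-point energy within 1.0 kcal/mol in at least four of five counted steps; the same serves for a further step of the class. For this step the median correction gives 82.3 kcal/mol, the computed barrier 82.5 kcal/mol: a gap of 0.2 kcal/mol, inside the margin.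

How often such an estimate holds was counted on some computed cases of the class; for further cases it may hold less often.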